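`N[CH:6]([OH:7])[CH2:1]C[CH:2]=[O:4]`

Trust no arrow until a number stands beside it. Begin with the ring of atoms in which the bonds change: C1, C2, O4, H7, O7 and C6, six atoms in a closed loop. The reactant is `N[CH:6]([OH:7])[CH2:1]C[CH:2]=[O:4]`. In it C6 carries an amino group and the hydroxyl group made of O7 and H7; C6 is bonded to the methylene carbon C1, one further methylene carbon links C1 to C2, and C2 is the aldehyde carbon with its oxygen O4. The products are `N[CH:6]=[O:7]` and `C1[CH:2]([OH:4])[CH2:1]1`.

What has to happen can be read from these structures. C1-C2 forms, and with the unlabelled methylene carbon between C1 and C2 this closes a ring of three carbons. O4-H7 forms. C6-C1 breaks, which sets the amide fragment free. O7-H7 breaks. Around the loop, C6-O7 rises to a double bond and C2-O4 drops to a single bond. The whole change is `N[CH:6]([OH:7])[CH2:1]C[CH:2]=[O:4]>>N[CH:6]=[O:7].C1[CH:2]([OH:4])[CH2:1]1`.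

That list tells nothing about timing or cost. Four questions remain open. Where do the atoms stand at a point low in the stretch where the bonds change? Where on that stretch is the transition state? Do the carbon-carbon closure and the release of the hydrogen from O7 go together or one after the other? How high is the barrier?

Two conventions are needed to read any answer. On energies, the level is B3LYP-D3(BJ)/def2-SVP in the gas phase and the energies are given in electronic energy, unless something else is named; a barrier is counted from the minimum at the reactant end of the path. On bonding, bond orders are Wiberg bond orders in the IAO basis.

Now to the path, starting nearer the reactant end. The things to look at are the distance between C1 and C2, the gap between H7 and the aldehyde oxygen, and the two bonds that are to be given up. In the calculation, 25% into the stretch of the path in which the bonds change, the electronic energy at B3LYP-D3(BJ)/def2-SVP in the gas phase stands at 36.2 kcal/mol above the minimum at the reactant end of the path; C1-C2 is 2.14 Å long (bond order 0.14), O4-H7 is 1.62 Å long (0.11), C6-C1 is 1.94 Å long (0.75), O7-H7 is 0.98 Å long (0.75).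

Next comes the question of the summit. According to the calculation, the transition state lies at 57% of the stretch of the path in which the bonds change. How balanced is it there? In the calculation, judged by how far the bond changes have come, the transition state is central. Is there any pause along the way? The calculation finds that the path runs in one stage.

What of the timing of ring closure against the hydrogen leaving O7? The calculation finds that along the path C1-C2 and O7-H7 change together.

Then the height. The path itself shows a barrier of 47.7 kcal/mol in electronic energy above the minimum at the reactant end of the path at B3LYP-D3(BJ)/def2-SVP in the gas phase. A sceptic wants a second opinion on the same geometry, and the calculation gives a barrier of 52.1 kcal/mol in electronic energy above the minimum at the reactant end of the path at ωB97M-V/def2-TZVP//B3LYP-D3(BJ)/def2-SVP in the gas phase.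

Now the product end of the stretch. The same four contacts are worth reading again, along with the energy that remains. According to the calculation, 100% into the stretch of the path in which the bonds change, the electronic energy at B3LYP-D3(BJ)/def2-SVP in the gas phase stands at 18.9 kcal/mol above the minimum at the reactant end of the path; C1-C2 is 1.56 Å long (bond order 0.92), O4-H7 is 0.98 Å long (0.73), C6-C1 is 2.49 Å long (0.04), O7-H7 is 1.58 Å long (0.14).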